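Bonds to make and break in `C[Si](C)(C)O[C@@H:8]1[CH2:3][O:2][C:6]1=O>>C[Si](C)(C)O[CH:8]=[C:6]=O.[CH2:3]=[O:2]`: C8-C3 and O2-C6 are the two that break, and C8-C6 and C3-O2 are the two that gain double-bond character. As drawn, from left to right, this step is a [2+2] cycloreversion of a beta-lactone to a ketene and a carbonyl compound.

Starting material: a ring of four atoms, running C8, C3, O2, C6 and back to C8. C6 is the carbonyl carbon of the lactone; it carries the exocyclic carbonyl oxygen and is bonded to the ring oxygen O2 on one side and to C8 on the other. O2 links C6 to C3. C3 is a plain methylene carbon, with two hydrogens beside its two ring bonds. C8 is the one substituted ring carbon and the one stereocentre: it bears a hydrogen and a trimethylsilyloxy group, an oxygen joined to a silicon that carries three methyl groups. That group stands on the ring carbon next to the carbonyl, and its oxygen and silicon lie outside the ring.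

Losing C8-C3 and O2-C6 cuts the ring across two opposite sides, so it comes apart into two molecules. One is the ketene `C[Si](C)(C)O[CH:8]=[C:6]=O`: C8 now bears its hydrogen and the trimethylsilyloxy group and is doubly bonded to C6, which has its oxygen as a second double bond, and the stereocentre is gone. The other is formaldehyde, `[CH2:3]=[O:2]`, with C3 holding its two hydrogens and a double bond to O2.

Geometries from B3LYP-D3(BJ)/def2-SVP; on them electronic energies in the gas phase, barriers from the reactant at its lowest located minimum. Between B3LYP/def2-SVP and B3LYP-D3(BJ)/def2-SVP this step's barrier moves by -0.7 kcal/mol: from 54.4 kcal/mol to 53.7 kcal/mol. Of its class 161 steps are computed alike: for them that move has a median of -0.6 kcal/mol, and eight of ten lie between -1.1 kcal/mol and 0.0 kcal/mol: this step lies inside that span. A next step of this class computed alike: its barrier at B3LYP/def2-SVP plus the class's median, give or take 0.6 kcal/mol, is what to expect at B3LYP-D3(BJ)/def2-SVP: it held in eight of ten or more of these steps. Tried on this step: 53.8 kcal/mol expected, 53.7 kcal/mol found at B3LYP-D3(BJ)/def2-SVP: off by 0.1 kcal/mol, inside the allowance.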